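`Cl/[CH:6]=[CH:2]/[CH:1]=[CH2:5].C1CC1[CH:7]=[O:3]`

What has to be made and broken between C5, C7, C6 and O3? Look at the reaction as drawn: `Cl/[CH:6]=[CH:2]/[CH:1]=[CH2:5].C1CC1[CH:7]=[O:3]>>Cl[C@H:6]1[CH:2]=[CH:1][CH2:5][C@@H:7](C2CC2)[O:3]1`. The step drawn here, read from left to right, is a hetero-Diels-Alder reaction of a diene with a heterodienophile.

Start with the left side. The diene is a chlorobutadiene: a chain of four carbons, C6, C2, C1 and C5 in that order, with the double bonds C2-C6 and C5-C1 at its two ends. C5 is a bare methylene end. C6 carries the chlorine and one hydrogen. And the partner, what does it bring? It is cyclopropanecarbaldehyde, a carbonyl group with C7 double-bonded to O3, and C7 carries one hydrogen and the cyclopropyl group.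

Now, which atoms pair up? You join C5 to C7 and C6 to O3, and two bonds form: C5-C7 and C6-O3. Does anything break outright? No: every pair of atoms bonded on the left stays bonded on the right. What changes for these pairs is the bond order. C5-C1 drops to a single bond, C2-C6 drops to a single bond, and C7-O3 drops to a single bond, while C1-C2 rises to a double bond. At the saddle point the reacting atoms form a ring of six atoms, and the shape of the transition state is endo.

What do you have on the right? A new ring of five carbons and one oxygen. C6 now bears the chlorine, a hydrogen and O3; C7 bears the cyclopropyl group, a hydrogen and O3, and both are drawn as stereocentres.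

On geometries from B3LYP-D3(BJ)/def2-SVP throughout: electronic energies in the gas phase, with barriers from the separated molecules. -7.6 kcal/mol: by so much this step's barrier moves from B3LYP/def2-SVP, 31.4 kcal/mol, to B3LYP-D3(BJ)/def2-SVP, 23.8 kcal/mol. Eight of ten of the 638 steps of its class computed alike show a move between -8.9 kcal/mol and -6.0 kcal/mol, with a median of -7.2 kcal/mol: this step lies inside that span. For a next step of this class computed alike: add the class's median to the barrier at B3LYP/def2-SVP and allow for 1.7 kcal/mol: in eight of ten or more of these steps the sum lay that near the barrier at B3LYP-D3(BJ)/def2-SVP. This step's own sum, 24.2 kcal/mol, misses its barrier at B3LYP-D3(BJ)/def2-SVP by 0.4 kcal/mol: within the allowance; without the median added the miss is 7.6 kcal/mol; this step is one of the 638 steps counted.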